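Both reactions start from the same ring, `O=c1o[cH:5][cH:7][cH:3][cH:6]1`. In it, C5 is bonded to the ring oxygen and C6 is bonded to the carbonyl carbon. The alkene partner is `C1CC1[CH:8]=[CH2:9]` in the cyclopropyl member and `COB(OC)[CH:8]=[CH2:9]` in the dimethoxyboryl member. In each partner, C8 carries the group and C9 is a methylene end.

Where does the change sit? The cyclopropyl member is drawn as `O=c1o[cH:5][cH:7][cH:3][cH:6]1.C1CC1[CH:8]=[CH2:9]>>O=C1O[C@@H:5]2[CH:7]=[CH:3][C@H:6]1[C@@H:8](C1CC1)[CH2:9]2`, and the dimethoxyboryl member forms the same two bonds, C6-C8 and C5-C9. The varied group stands on C8, an atom that gains a bond.

What would the group do? The forecaster reasoned that the empty orbital on boron would lower the alkene's unoccupied orbital and make C9 the electrophilic end. C5 was mistakenly thought to be the electron-rich terminus of the ring, and so a good partner for that end; in fact C5 is the electron-poor terminus and C6 the electron-rich one. The cyclopropyl group should act as a mild donor and should make C9 the nucleophilic end, and on the same mistaken premise the forecaster judged that a poor pairing with C5. The forecaster concluded that the dimethoxyboryl member would have the lower barrier, and it guessed a figure for the gap.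

Energies are given in electronic energy at ωB97M-V/def2-TZVP//B3LYP-D3(BJ)/def2-SVP in the gas phase and a barrier is counted from the separated molecules, unless something else is named. As for the computed barriers, the blind forecast that the dimethoxyboryl member would have the lower barrier holds: the barrier in electronic energy above the separated molecules at ωB97M-V/def2-TZVP//B3LYP-D3(BJ)/def2-SVP in the gas phase for the cyclopropyl member, 20.4 kcal/mol, is higher than that for the dimethoxyboryl member, 14.4 kcal/mol. The blind forecast of 3.0 kcal/mol for the gap by which the dimethoxyboryl member would lie below the other, both barriers taken in electronic energy above the separated molecules at ωB97M-V/def2-TZVP//B3LYP-D3(BJ)/def2-SVP in the gas phase, came out 3.0 kcal/mol too small. In the calculation, the barrier in electronic energy above the separated molecules at ωB97M-V/def2-TZVP//B3LYP-D3(BJ)/def2-SVP in the gas phase of the dimethoxyboryl member lies 6.0 kcal/mol below that of the cyclopropyl member. With the energies of the geometry optimisation itself, the barrier in electronic energy above the separated molecules at B3LYP-D3(BJ)/def2-SVP in the gas phase for the cyclopropyl member, 16.4 kcal/mol, is higher than that for the dimethoxyboryl member, 10.0 kcal/mol.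

Where does each step end? The cyclopropyl member has a reaction energy for the cyclopropyl member of -30.7 kcal/mol in electronic energy between the separate, relaxed molecules of the two sides at ωB97M-V/def2-TZVP//B3LYP-D3(BJ)/def2-SVP in the gas phase. The dimethoxyboryl member has a reaction energy for the dimethoxyboryl member of -29.7 kcal/mol in electronic energy between the separate, relaxed molecules of the two sides at ωB97M-V/def2-TZVP//B3LYP-D3(BJ)/def2-SVP in the gas phase.

Now for the two transition states. Bond orders are Wiberg bond orders in the IAO basis and charges are IAO charges, at B3LYP-D3(BJ)/def2-SVP. How far have C6-C8 and C5-C9 come? The two members are about the same in the share of its change in bond order that C6-C8 has made, the share of its change in bond order that C5-C9 has made and the charge on C5, all at the transition state. At the transition state of the dimethoxyboryl member, C5-C9 is further along than C6-C8.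

What charge sits on the atoms of the alkene and on their partner? At C8, the atom that carries the group, the charge on C8 at the transition state of the cyclopropyl member, -0.10 e, is more positive than that at the transition state of the dimethoxyboryl member, -0.26 e. C6, the atom that meets C8, shows -0.20 e on C6 at the transition state of the cyclopropyl member and -0.18 e on C6 at the transition state of the dimethoxyboryl member. At the methylene end, the charge on C9 at the transition state of the dimethoxyboryl member, -0.25 e, is more positive than that at the transition state of the cyclopropyl member, -0.29 e.

Does the charge on C9 at the transition state go along with the barrier in this pair?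

In this pair the lower barrier in electronic energy above the separated molecules at ωB97M-V/def2-TZVP//B3LYP-D3(BJ)/def2-SVP in the gas phase goes with the less negative charge on C9 at the transition state.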